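Question: for the chain of two computed steps that begins at an open hydroxy aldehyde and closes at a four-membered ring, which bonds change in each step, what does each saddle point look like, and how high does each point of the chain lie?

Answer. The first structure is `CC(O)C(C)C=O`, with labels `C[CH:7]([OH:9])[CH:5](C)[CH:4]=[O:3]`. Read as drawn, it is an open chain. C7 bears a methyl group and the hydroxyl oxygen O9. Its neighbour C5 bears a methyl group and the aldehyde carbon C4, and C4 is double-bonded to O3. O9 and C4 are substituents on neighbouring carbons, with C7 and C5 between them. On the opening step: in step 1 C4-O9 forms and C5-C4 and C7-O9 break.

Take these three changes off the drawing and the skeleton falls into two molecules. The product side is `C/[CH:7]=[CH:5]/C` plus `[O:3]=[CH:4][OH:9]`. In the reactant the hydroxyl group sits on C7; in the product it sits on C4. The one-carbon product is formic acid, in which C4 bears its hydrogen, the double-bonded O3 and the hydroxyl oxygen O9. In the alkene, C7 and C5 have each given up one substituent, and C7-C5 rises to a double bond. Each of its two carbons bears one methyl group, and the two methyl groups are drawn on opposite sides of the double bond. A count of the heavy atoms checks the reading: four carbons in the alkene, one carbon and both oxygens in the acid.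

At the saddle point of this step the reacting atoms form a ring of four atoms: C4, O9, C7 and C5. How long are the three changing bonds there? The optimised structure has 1.63 Å for C4-O9 and 1.79 Å for C5-C4 and 2.02 Å for C7-O9 at the saddle point of step 1. In what follows, by bond order is meant the Wiberg bond order in the IAO basis, by charge the IAO charge, at B3LYP-D3(BJ)/def2-SVP on the data set's geometries. On that measure the calculation finds a C4-O9 bond order of 0.64 at the saddle point of step 1, a C5-C4 bond order of 0.59 and a C7-O9 bond order of 0.33. The bond between the two alkene carbons shows a C7-C5 bond order of 1.24.

How high is this saddle point? All energies here are electronic energies, without zero-point or thermal corrections, at B3LYP-D3/TZVP in the gas phase; a barrier counts from the side before its step, each molecule optimised on its own. The RGD1 data set reports no path followed from any of these saddle points at a DFT level: it tied each to its reaction by a trained classifier; the energies, at B3LYP-D3/TZVP, are the set's; the bond orders and charges, at B3LYP-D3(BJ)/def2-SVP on its geometries, are ours. The answer is a barrier of 53.2 kcal/mol for step 1. Beside it stands a reaction energy of 5.6 kcal/mol for step 1.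

Labels run through the whole chain; which of several like atoms carries a label into the next step is our convention and no finding.

The second step has the two molecules `[O:3]=[CH:4][OH:9]` and `C/[CH:7]=[CH:5]/C` as its reactant side. In formic acid C4 is double-bonded to O3; in the alkene C5 is double-bonded to C7. In step 2 C5-C4 and C7-O3 form. Two double bonds laid side by side and joined carbon to carbon and carbon to oxygen close a ring. The product is `C[C@@H]1[C@@H](C)O[C@@H]1O`, with labels `C[C@H:7]1[O:3][C@H:4]([OH:9])[C@@H:5]1C`. Its ring has four members: C7, O3, C4 and C5. C7-C5 drops to a single bond, and C4-O3 drops to a single bond. C4 bears the hydroxyl oxygen O9 outside the ring, C5 and C7 each bear a methyl group, and the drawing fixes the configuration at all three ring carbons.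

At the saddle point of this step the reacting atoms form a ring of four atoms as well. How long are the two new contacts there? Computed, they are 1.85 Å for C5-C4 and 2.11 Å for C7-O3 at the saddle point of step 2. The two forming bonds carry a C5-C4 bond order of 0.54 and a C7-O3 bond order of 0.31. The other two sides of the ring show a C7-C5 bond order of 1.23 and a C4-O3 bond order of 1.24. The climb comes out as a barrier of 50.3 kcal/mol for step 2. With it comes a reaction energy of 5.7 kcal/mol for step 2. The way back from the ring has a reverse barrier of 44.6 kcal/mol for step 2.

What has changed from one end of the chain to the other? From the first structure to the last, by the labels: C4-O9 and C7-O3 are there at the end and were not at the start; C7-O9 was there at the start and is not at the end; C5-C4 breaks and forms again on the way.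

Does laying two entries end to end say anything about what a molecule does? No number here says that a molecule would take this road. Each step stands in the data set as an entry of its own, and we have laid them end to end: one entry's product side is the next entry's reactant side, and its energies in the two entries agree within 0.05 kcal/mol.

The first group of numbers sets single barriers against heights and says where the chain comes out. The largest barrier is step 1's, 53.2 kcal/mol; the largest rise, 55.9 kcal/mol, runs from the starting molecule to step 2's saddle point: judged by electronic energy, no step of this chain is called the slowest. The end of this chain lies 11.3 kcal/mol above the starting molecule. In detail, the saddle point of step 2 lies 55.9 kcal/mol above the starting molecule: the products of step 1 lie 5.6 kcal/mol above the starting molecule, and step 2's barrier of 50.3 kcal/mol comes on top of that.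

The second group is about the extremes of the chain and about the two directions open to its middle side. The largest rise from a point of this chain to a later saddle point is 55.9 kcal/mol, from the starting molecule to the saddle point of step 2. At the alkene and formic acid, the way on from the products of step 1, 50.3 kcal/mol to get over step 2's saddle point, is higher than the way back, 47.6 kcal/mol to get over step 1's. Last, no point of this chain lies higher than the saddle point of step 2, 55.9 kcal/mol above the starting molecule.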